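What happens in the step `CC(=O)[CH:2]=[N+:6]=[N-:3].CC[C:4](C)=[CH2:1]>>CC[C@@:4]1(C)[N:3]=[N:6][C@@H:2](C(C)=O)[CH2:1]1`, and how high is its barrier?

The bonds change in a ring of five atoms at the saddle point, made up of C2, N6 and N3 of the diazo ketone `CC(=O)[CH:2]=[N+:6]=[N-:3]` and C1 and C4 of the alkene `[CH2:1]=[C:4](C)CC`. Round that ring the atoms run C2, N6, N3, C4, C1 and back to C2.

Take the diazo ketone as drawn. C2 carries one hydrogen and the acetyl group, and a double bond joins it to N6. N6 bears the formal positive charge, and N3, at the end of the chain, bears the formal negative charge.

Take the alkene as drawn. C1 is its methylene end, C4 carries a methyl and an ethyl group, and C1-C4 is the double bond between them.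

Which ends meet can be read off the product `CC[C@:4]1(C)[CH2:1][C@H:2](C(C)=O)[N:6]=[N:3]1`. C2 is linked to the methylene end C1, and N3 is linked to C4, the carbon with the two alkyl groups. So C2-C1 forms and N3-C4 forms in the same step. C2-N6 drops to a single bond, and C1-C4 drops to a single bond. N6-N3 is drawn as a double bond on both sides of the arrow. The product as drawn bears no formal charge, and its acetyl group is drawn as in the diazo ketone. C2 now holds the hydrogen, the acetyl group, N6 and C1, and C4 holds the methyl group, the ethyl group, N3 and C1. Each of these two carbons is a stereocentre, drawn with one configuration. In the transition state, the carbonyl of the acetyl group is s-trans to the reacting C2-N6 double bond.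

No structure was relaxed in a solvent: each number there rests on single points at the gas-phase geometries and is set against the gas phase; energies are electronic, at B3LYP-D3(BJ)/def2-SVP, the barrier counted from the complex of the two partners; 0.5 kcal/mol or less counts as about the same. The calculation gives this step a barrier of 20.7 kcal/mol in the gas phase. Acetonitrile raises the barrier by 0.7 kcal/mol in the conductor-like model and raises it by 0.3 kcal/mol in SMD: the second counts as about the same as in the gas phase. Toluene raises the barrier by 0.4 kcal/mol in the conductor-like model and raises it by 0.2 kcal/mol in SMD: both count as about the same as in the gas phase. Acetonitrile and toluene leave the barrier about where the other does, 0.3 kcal/mol apart, both in the conductor-like model. Charges are IAO charges. The labelled atoms are C2, N6 and N3 of the diazo ketone and C1 and C4 of the alkene, and at them C2-C1 and N3-C4 form and C2-N6 and C1-C4 drop to single bonds. Signs aside, the labelled atoms bear 0.29 e less charge at the transition state than at the reactant end of the path. In every 100 steps computed alike whose labelled atoms bear over 0.10 e less charge, signs aside, at the transition state, acetonitrile in the conductor-like model lowers the barrier in 31, raises it in 33 and leaves it about the same in 36: this step belongs to the 33 with the higher barrier; in SMD acetonitrile leaves this step's barrier about the same.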